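`N#CC[C:1](=[CH2:6])[CH2:2][O:5][C:8]#[N:9]`

Two bonds concern you in this step: N9-C6 has to be made and O5-C2 has to be broken, and the drawn reaction shows both: `N#CC[C:1](=[CH2:6])[CH2:2][O:5][C:8]#[N:9]>>N#CC[C:1]([CH2:6][N:9]=[C:8]=[O:5])=[CH2:2]`. As drawn, from left to right, this step is a [3,3]-sigmatropic rearrangement of an allylic cyanate or thiocyanate to an isocyanate or isothiocyanate.

What else changes in the drawing? C1-C6 drops to a single bond and C2-C1 rises to a double bond. C8-O5 rises to a double bond, and the triple bond N9-C8 stands as a double bond in the product. Where do C2 and C6 sit? Both are methylene ends on C1. At the saddle point the reacting atoms form a ring of six atoms.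

The saddle point and the minima on both sides were optimised at B3LYP-D3(BJ)/def2-SVP in the gas phase, and every other level is a single point on those geometries. So you have two questions: how high is the barrier, and how far does that number differ from level to level?

Energies are given in electronic energy at B3LYP-D3(BJ)/def2-SVP in the gas phase, unless something else is named, and a barrier is counted from the reactant at its lowest located minimum. For this step the calculation gives a 16.7 kcal/mol barrier above the reactant at its lowest located minimum, in electronic energy at B3LYP-D3(BJ)/def2-SVP in the gas phase.

Now the single points. The opening one gives a 17.3 kcal/mol barrier above the reactant at its lowest located minimum, in electronic energy at B3LYP/6-31G(d)//B3LYP-D3(BJ)/def2-SVP in the gas phase. The next brings a 24.3 kcal/mol barrier above the reactant at its lowest located minimum, in electronic energy at M06-2X/6-31G(d)//B3LYP-D3(BJ)/def2-SVP in the gas phase. Then you meet a 19.7 kcal/mol barrier above the reactant at its lowest located minimum, in electronic energy at PBE0-D3(BJ)/def2-SVP//B3LYP-D3(BJ)/def2-SVP in the gas phase. Beside it stands a 17.4 kcal/mol barrier above the reactant at its lowest located minimum, in electronic energy at PBE0-D3(BJ)/def2-TZVP//B3LYP-D3(BJ)/def2-SVP in the gas phase. The series closes with a 20.3 kcal/mol barrier above the reactant at its lowest located minimum, in electronic energy at ωB97X-D/6-311+G(d,p)//B3LYP-D3(BJ)/def2-SVP in the gas phase.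

What about the end of the path? The calculation has a reaction energy of -31.2 kcal/mol between the reactant and the product, each at its lowest located minimum, in electronic energy at B3LYP-D3(BJ)/def2-SVP in the gas phase. Take the single points in the same order, and you start from a reaction energy of -28.3 kcal/mol between the reactant and the product, each at its lowest located minimum, in electronic energy at B3LYP/6-31G(d)//B3LYP-D3(BJ)/def2-SVP in the gas phase. Then comes a reaction energy of -25.1 kcal/mol between the reactant and the product, each at its lowest located minimum, in electronic energy at M06-2X/6-31G(d)//B3LYP-D3(BJ)/def2-SVP in the gas phase. You go on to a reaction energy of -33.3 kcal/mol between the reactant and the product, each at its lowest located minimum, in electronic energy at PBE0-D3(BJ)/def2-SVP//B3LYP-D3(BJ)/def2-SVP in the gas phase. Beside it stands a reaction energy of -31.0 kcal/mol between the reactant and the product, each at its lowest located minimum, in electronic energy at PBE0-D3(BJ)/def2-TZVP//B3LYP-D3(BJ)/def2-SVP in the gas phase. The series closes with a reaction energy of -29.8 kcal/mol between the reactant and the product, each at its lowest located minimum, in electronic energy at ωB97X-D/6-311+G(d,p)//B3LYP-D3(BJ)/def2-SVP in the gas phase.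

Now set each barrier beside the one from the geometry's own level, and ask how far apart the two stand. Begin again at the top: from B3LYP-D3(BJ)/def2-SVP to B3LYP/6-31G(d)//B3LYP-D3(BJ)/def2-SVP the barrier, counted from the reactant at its lowest located minimum, moves by 0.6 kcal/mol, which counts as about the same; both barriers are in electronic energy in the gas phase. Then, from B3LYP-D3(BJ)/def2-SVP to M06-2X/6-31G(d)//B3LYP-D3(BJ)/def2-SVP the barrier, counted from the reactant at its lowest located minimum, rises by 7.6 kcal/mol; both barriers are in electronic energy in the gas phase. Next, from B3LYP-D3(BJ)/def2-SVP to PBE0-D3(BJ)/def2-SVP//B3LYP-D3(BJ)/def2-SVP the barrier, counted from the reactant at its lowest located minimum, rises by 3.0 kcal/mol; both barriers are in electronic energy in the gas phase. Further on, from B3LYP-D3(BJ)/def2-SVP to PBE0-D3(BJ)/def2-TZVP//B3LYP-D3(BJ)/def2-SVP the barrier, counted from the reactant at its lowest located minimum, moves by 0.7 kcal/mol, which counts as about the same; both barriers are in electronic energy in the gas phase. And to close, from B3LYP-D3(BJ)/def2-SVP to ωB97X-D/6-311+G(d,p)//B3LYP-D3(BJ)/def2-SVP the barrier, counted from the reactant at its lowest located minimum, rises by 3.6 kcal/mol; both barriers are in electronic energy in the gas phase.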